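Exam question: which bonds does the step `C[C:2](=[CH2:3])[C:8](F)=[CH2:6].[CH2:5]=[O:9]>>C[C:2]1=[C:8](F)[CH2:6][O:9][CH2:5][CH2:3]1` make and break, and what stands on each of its two sides?

As drawn, from left to right, this step is a hetero-Diels-Alder reaction of a diene with a heterodienophile.

The two bonds to be made are C3-C5 and C6-O9. As drawn, no bond breaks outright. C3-C2 drops to a single bond, C8-C6 drops to a single bond and C5-O9 drops to a single bond, while C2-C8 rises to a double bond. The left side holds two molecules. One is a diene whose double bonds C3-C2 and C8-C6 are joined through C2-C8; its end carbons C3 and C6 are methylene ends, a methyl group stands on C2 and a fluorine atom stands on C8. The other is formaldehyde, whose carbon C5 carries two hydrogen atoms and is double-bonded to the oxygen atom O9. The right side holds one molecule, a six-membered ring made up of the carbon atoms C2, C3, C5, C6 and C8 and the oxygen atom O9.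

Both reaction energies are taken between the separate, relaxed molecules of the two sides, the reactant side's energy being taken off the product side's; throughout this class two molecules become one; the geometries, the harmonic frequencies and the energies all come from one level, B3LYP-D3(BJ)/def2-SVP in the gas phase. The electronic reaction energy of this step, -31.4 kcal/mol, becomes -25.2 kcal/mol with zero-point energy: the correction amounts to +6.2 kcal/mol. Every vibration keeps some energy even at absolute zero, its zero-point energy; two molecules end as one, so free motion has turned into further vibrations, and the product side holds more zero-point energy. Whatever the class, over 22,029 computed steps in which two molecules become one, the largest with 28 non-hydrogen atoms, the median of the corrections is +4.5 kcal/mol and four in five fall between +3.4 kcal/mol and +5.6 kcal/mol; without a class to go by, the estimate is the electronic reaction energy plus 4.5 kcal/mol, give or take 1.1 kcal/mol. That margin comes from the classes counted, most of them cycloadditions, and holds less often outside them. In this one class 648 steps are counted: median correction +5.0 kcal/mol, four fifths of them between +3.4 kcal/mol and +5.7 kcal/mol; the step told here stands over that range. For a further step of the class: add 5.0 kcal/mol to its electronic reaction energy to obtain the one with zero-point energy; margin 1.6 kcal/mol (how far that range reaches from its median); both margins are on the correction between the two kinds of energy, neither on the level's own error. For this step the count of molecules alone leads to -26.9 kcal/mol, the calculation to -25.2 kcal/mol: a gap of 1.7 kcal/mol, outside the count's margin of 1.1 kcal/mol. With the class's median instead, -31.4 kcal/mol plus 5.0 kcal/mol makes -26.4 kcal/mol, 1.2 kcal/mol away from the computed -25.2 kcal/mol, inside the class's margin of 1.6 kcal/mol; here the class's rule comes nearer; since the class's margin is the longer side of the class's range, a step beyond the end nearer the median can still lie inside that margin.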